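The bonds to be made and broken in this step can be read off the labelled reaction `CC[CH:9]=[C:2]=O.CCC=[C:3]=[O:5]>>CC/C=[C:3]1\[C@H:9](CC)[C:2](=O)[O:5]1`. The step drawn here, read from left to right, is a [2+2] cycloaddition of two ketenes to a 4-alkylidene beta-lactone (the diketene type). C9-C3 forms between the two reactants, and C2-O5 forms as the second link between them. C9-C2 drops to a single bond, and C3-O5 drops to a single bond; as drawn, each of these two atom pairs stays bonded. On the left, the same molecule appears twice, a ketene with an ethyl group and a hydrogen on its terminal carbon, and only the labels tell the two copies apart. In one copy the labelled atoms are the terminal carbon C9 and the central carbon C2. In the other they are the central carbon C3 and its oxygen O5. On the right stands a single molecule, built around a four-membered ring. In this product C9 is a saturated stereocentre, carrying its ethyl group and hydrogen, with one configuration drawn. C2 is the carbonyl carbon of the lactone, and O5 is the ring oxygen. C3 carries a double bond outside the ring to the carbon that bears the other ethyl group, and that ethyl group is drawn cis to C9. In this class two molecules become one; the geometries, the harmonic frequencies and the energies all come from one level, B3LYP-D3(BJ)/def2-SVP in the gas phase; both reaction energies are differences between the separate, relaxed molecules of the two sides, product side less reactant side. For this step the calculation gives a reaction energy of -32.0 kcal/mol in electronic energy and of -27.6 kcal/mol with zero-point energy: its correction is +4.4 kcal/mol. The correction is a change in zero-point energy, the energy that every vibration keeps even at absolute zero: one molecule made from two has more vibrations than the two had together. For the 22,029 computed steps of whatever class in which two molecules become one, the largest with 28 non-hydrogen atoms, the median correction is +4.5 kcal/mol, four in five from +3.4 kcal/mol to +5.6 kcal/mol; for a similar step of a class not counted here: add 4.5 kcal/mol to its electronic reaction energy; margin 1.1 kcal/mol. That margin comes from the classes counted, most of them cycloadditions, and holds less often outside them. For the 134 steps counted in this class alone the correction has a median of +4.1 kcal/mol and spans +3.8 kcal/mol to +4.7 kcal/mol in four cases of five; this step's own correction lies inside that range. For a further step of the class: add 4.1 kcal/mol to its electronic reaction energy to obtain the one with zero-point energy; margin 0.6 kcal/mol (how far that range reaches from its median); a margin here is on the correction alone, not on the reaction energy's own accuracy. On this step the coarser rule gives -27.5 kcal/mol against -27.6 kcal/mol computed: 0.1 kcal/mol apart, inside the coarser rule's margin of 1.1 kcal/mol. The class's rule yields -32.0 kcal/mol plus 4.1 kcal/mol, that is -27.9 kcal/mol, and leaves 0.3 kcal/mol to the computed -27.6 kcal/mol: inside the class's margin of 0.6 kcal/mol; on this step the rule by the count of molecules is the closer of the two.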